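The bonds to be made and broken can be read, atom by atom, from the labels in `C[N+:9](C)(C)[N-:1][C:2](=[O:3])[C:7]1(C(=O)C(F)(F)F)CC1>>C[N:9](C)C.O=C(C(F)(F)F)[C:7]1([N:1]=[C:2]=[O:3])CC1`. As drawn, from left to right, this step is a Curtius-type rearrangement of an N-acyl aminimide, the carbon group passing from the acyl carbon to nitrogen as the tertiary amine leaves. C7-N1 forms in this step. C7-C2 breaks, and N1-N9 breaks in the same step. C2-N1 rises to a double bond.

The reactant is one molecule, neutral overall, with two opposite formal charges on neighbouring atoms. N9 carries the positive charge and three methyl groups. N1 carries the negative charge and has two neighbours, N9 and C2. C2 is the acyl carbon, with a double bond to O3 and a single bond to C7. C7 belongs to a three-membered ring of carbon atoms, and the other two ring atoms are methylene groups. C7 also bears a trifluoroacetyl group, a ketone carbonyl whose carbon holds a trifluoromethyl group. It has no hydrogen, and its four neighbours are all carbon atoms. The carbon group in question is C7, with its ring and its trifluoroacetyl group.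

Two molecules stand on the product side. N9 leaves as trimethylamine, `CN(C)C`, with no formal charge. In `[O:3]=[C:2]=[N:1][C:7]1(C(=O)C(F)(F)F)CC1`, C7 bears N1 in place of C2, and the ring and the trifluoroacetyl group remain on it. N1 has lost its formal charge, and C2 now has a double bond on each side, to N1 and to O3, which makes an isocyanate group on the ring carbon.

B3LYP-D3(BJ)/def2-SVP for energies, geometries and harmonic frequencies alike, an ideal gas at 298.15 K and 1 atm; in this class one molecule passes through the saddle point, and barriers count from the reactant at its lowest located minimum. A Gibbs free energy of activation adds to the electronic barrier the changes in zero-point energy, thermal enthalpy and, times minus the temperature, entropy. -6.2 kcal/mol: that is the correction of this step, whose barrier is 39.3 kcal/mol in electronic energy and 33.1 kcal/mol in free energy. Four in five corrections among 33 counted steps of this class fall between -6.1 kcal/mol and -5.3 kcal/mol; the median is -5.8 kcal/mol; the step told here lies under that range. A margin of 0.5 kcal/mol around the electronic barrier less 5.8 kcal/mol took in at least four in five of these steps: keep it for a further step. Here: 33.5 kcal/mol with the median correction, 33.1 kcal/mol by the calculation: 0.4 kcal/mol apart, inside the margin; the margin is the longer of that range's two sides from the median, so a step beyond the end nearer the median can still lie inside it.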